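Bonds to make and break in `C[C-:3]([CH:1]=[CH2:7])[N+:8](C)=[CH2:9]>>C[C:3]1=[CH:1][CH2:7][CH2:9][N:8]1C`: C9-C7 forms, and no bond breaks outright. As drawn, from left to right, this step is a 1,5-electrocyclisation of a C-vinyl azomethine ylide. The drawing also demands three changes of order: C1-C7 drops to a single bond, N8-C9 drops to a single bond, and C3-C1 rises to a double bond.

Now the atoms, one by one. C3 carries a methyl group and is joined to both N8 and C1. C1 is double-bonded to the methylene end C7. N8 carries its own methyl group and is double-bonded to the other methylene end, C9. C3 has the formal negative charge and N8 the formal positive charge, and the product drawing has neither. The product holds a five-membered ring with one nitrogen in it.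

The charges are IAO charges and the bond orders are of Wiberg's kind, in the IAO basis, at B3LYP-D3(BJ)/def2-SVP. Open points for later me: how far has C9-C7 come at the saddle point? Where do the other three bonds stand there? Do the two joining carbons change their charge on the way? How high is the climb, and where does the step end?

The optimised saddle point has C9-C7 at 2.47 Å at the transition state, with a C9-C7 bond order of 0.43. C9-C7 has made 30% of its change in bond order. The remaining bonds there show a C3-C1 bond order of 1.46, an N8-C9 bond order of 1.28 and a C1-C7 bond order of 1.47. The transition state is early. The path has a single stage.

On the two carbons that join, the path opens with a charge of -0.34 e on C9 at the reactant end of the path and a charge of -0.36 e on C7. Then comes a charge of -0.28 e on C9 at the transition state, next to a charge of -0.34 e on C7.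

On to the energy of that saddle point. The level is ωB97M-V/def2-TZVP//B3LYP-D3(BJ)/def2-SVP in the gas phase and the energies are given in electronic energy, unless something else is named; a barrier is counted from the reactant at its lowest located minimum. With the saddle point and the minima on both sides kept as optimised at B3LYP-D3(BJ)/def2-SVP, the barrier in electronic energy above the reactant at its lowest located minimum in the gas phase comes to 12.9 kcal/mol at B3LYP-D3(BJ)/def2-SVP, 12.6 kcal/mol at M06-2X/6-311+G(d,p), 13.4 kcal/mol at M06-2X/def2-TZVP, 11.9 kcal/mol at PBE0-D3(BJ)/def2-SVP and 11.0 kcal/mol at ωB97M-V/def2-TZVP. And with a continuum solvent around the molecule? Going from the gas phase to the SMD (solvation model based on density) continuum model of acetonitrile at B3LYP-D3(BJ)/def2-SVP, in electronic energy, moves the barrier, counted from the reactant at its lowest located minimum, by 0.4 kcal/mol, which counts as about the same. Where does the step end? The calculation finds a -46.1 kcal/mol reaction energy in electronic energy between the separate, relaxed molecules of the two sides at ωB97M-V/def2-TZVP//B3LYP-D3(BJ)/def2-SVP in the gas phase.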